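At the reactant end of the path every bond is still as drawn on the left of this scheme: `CC[C:7]#[N+:1][CH2-:4].CO[C:2]#[C:5]C>>CC[C:7]1=[N:1][CH2:4][C:5](C)=[C:2]1OC`. Take the left side one molecule at a time. In `CC[C:7]#[N+:1][CH2-:4]` an ethyl group sits on C7, C7 is joined by a triple bond to N1, and N1 is joined by a single bond to C4, a methylene end. N1 carries the formal plus charge and C4 the formal minus charge, so the molecule as a whole is neutral. In `CO[C:2]#[C:5]C` the triple bond runs between C2 and C5; C2 carries a methoxy group and C5 a methyl group. This molecule carries no formal charge.

Now the right side. The product `CC[C:7]1=[N:1][CH2:4][C:5](C)=[C:2]1OC` is a five-membered ring. Going round it from C7 one meets N1, C4, C5 and C2, and then C7 again. The ethyl group is still on C7, the methyl group on C5 and the methoxy group on C2. Two new bonds are drawn, C7-C2 and C4-C5. C2-C5 and C7-N1 are triple on the left and double on the right. The formal charges on N1 and C4 are gone from the drawing. The methoxy carbon thus lands beside the carbon with the ethyl group, and the methyl carbon beside the methylene carbon.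

As drawn, from left to right, this step is a 1,3-dipolar cycloaddition of a nitrile ylide to an alkyne.

That much anyone can draw at the desk. A drawing leaves open what the step costs and where on the path its top lies, and for that I turn to the calculation. For the numbers that come, the level is B3LYP-D3(BJ)/def2-SVP in the gas phase, the energies are given in electronic energy and a barrier is counted from the complex of the two partners, unless something else is named. Bond orders are Wiberg bond orders in the IAO basis and charges are IAO charges.

Start with the gaps between C7 and C2 and between C4 and C5. At 25% of the stretch of the path in which the bonds change, the electronic energy at B3LYP-D3(BJ)/def2-SVP in the gas phase is 13.7 kcal/mol above the complex of the two partners, with C7-C2 at 2.30 Å (bond order 0.20), C4-C5 at 2.84 Å (0.14).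

Where does the transition state lie? The transition state is reached at 26% of the stretch of the path in which the bonds change.

How high is the barrier? The calculation gives a barrier of 13.7 kcal/mol at B3LYP-D3(BJ)/def2-SVP in the gas phase, in electronic energy, above the complex of the two partners. Beside it stands a barrier of 14.5 kcal/mol at ωB97M-V/def2-TZVP//B3LYP-D3(BJ)/def2-SVP in the gas phase, in electronic energy, above the complex of the two partners.

How far have the two new bonds come at that transition state? At the transition state the two forming bonds stand, on average, at 17% of their change in bond order; under 40% counts as early and over 60% as late, so it is early; the per cent of the stretch measures something else, the place on the way. The path has a single stage.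

Then look again at C7 and C2, and at C4 and C5. At 49% of the stretch of the path in which the bonds change, the electronic energy at B3LYP-D3(BJ)/def2-SVP in the gas phase is 6.1 kcal/mol above the complex of the two partners, with C7-C2 at 2.01 Å (bond order 0.53), C4-C5 at 2.52 Å (0.41). From the point at 49% of that stretch the energy has 98.0 kcal/mol yet to fall to the minimum at the product end of the path. The step as a whole comes with a reaction energy of -91.9 kcal/mol at B3LYP-D3(BJ)/def2-SVP in the gas phase, in electronic energy, between the minima at the two ends of the path.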